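Let us begin with what is drawn on the board: `[CH2:3]=[CH:9][CH:7]=[CH2:6].Fc1cc(F)cc(C[CH:5]=[O:2])c1>>Fc1cc(F)cc(C[C@@H:5]2[CH2:3][CH:9]=[CH:7][CH2:6][O:2]2)c1`. The diene `[CH2:3]=[CH:9][CH:7]=[CH2:6]` offers C3 and C6 at its two ends. The aldehyde `[O:2]=[CH:5]Cc1cc(F)cc(F)c1` offers C5 and O2, and C5 carries a methylene arm that ends in a ring with two fluorines. Two bonds must form, C3-C5 and C6-O2. The product `Fc1cc(F)cc(C[C@@H]2CC=CCO2)c1` has a six-membered ring with one oxygen in it.

Now the one change. The chloro member takes `[CH2:3]=[CH:9]/[CH:7]=[CH:6]/Cl` as its diene, and everything else stays as drawn. One hydrogen on C6 gives way to chlorine. C6 is one of the atoms that forms a new bond, so the change sits directly on a reacting atom.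

What might a chemist make of that from the structures alone? The forecaster reasoned that chlorine on C6 would push lone-pair density into the diene. It reasoned that the larger orbital coefficient would then fall on C3 and that C3 would attack C5. Oxygen and chlorine on one carbon should add some lone-pair stabilisation. A minor penalty would be expected from chlorine meeting the carbonyl oxygen. The forecaster concluded that the chloro member would have the lower barrier and guessed a size for the gap.

Unless the sentence names something else, read every energy as electronic energy at ωB97M-V/def2-TZVP on geometries from B3LYP-D3(BJ)/def2-SVP in the gas phase and every barrier as measured from the separated molecules. The members are compared by their exo transition states, and the endo ones are left out. The blind forecast that the chloro member would have the lower barrier holds: the barrier in electronic energy above the separated molecules at ωB97M-V/def2-TZVP//B3LYP-D3(BJ)/def2-SVP in the gas phase for the chloro member, 22.7 kcal/mol, is lower than that for the hydrogen member, 24.3 kcal/mol. On the size of the gap, the blind forecast of 1.5 kcal/mol for the gap by which the chloro member would lie below the other, both barriers taken in electronic energy above the separated molecules at ωB97M-V/def2-TZVP//B3LYP-D3(BJ)/def2-SVP in the gas phase, came out 0.1 kcal/mol too small, which counts as a hit. Going from the hydrogen member to the chloro member, the barrier in electronic energy above the separated molecules at ωB97M-V/def2-TZVP//B3LYP-D3(BJ)/def2-SVP in the gas phase of the chloro member lies 1.6 kcal/mol below that of the hydrogen member.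

Let us turn to the two transition states, and for these bond orders are Wiberg bond orders in the IAO basis and charges are IAO charges, at B3LYP-D3(BJ)/def2-SVP. The chlorine stands on C6. The bond to ask about is then C6-O2. Here the share of its change in bond order that C6-O2 has made at the transition state of the hydrogen member, 36%, is larger than that at the transition state of the chloro member, 30%. Looking inside the chloro member alone, at the transition state of the chloro member, C6-O2 is less advanced than C3-C5. We stay on the substituted atom itself, where the charge on C6 at the transition state of the hydrogen member, -0.12 e, is more negative than that at the transition state of the chloro member, -0.01 e. Across the rest of the reacting atoms, the two members are about the same in the share of its change in bond order that C3-C5 has made, the charge on C3, the charge on C5 and the charge on O2, all at the transition state.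

We look next at where the step ends. The reaction energy in electronic energy between the separate, relaxed molecules of the two sides at ωB97M-V/def2-TZVP//B3LYP-D3(BJ)/def2-SVP in the gas phase for the chloro member, -34.2 kcal/mol, is lower than that for the hydrogen member, -29.2 kcal/mol. One more look at the two barriers closes the board: the barrier in electronic energy above the separated molecules at B3LYP-D3(BJ)/def2-SVP in the gas phase for the hydrogen member, 18.4 kcal/mol, is higher than that for the chloro member, 16.9 kcal/mol.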